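I start from the drawn reaction, `c1ccc([C:4]2=[CH:9][CH:3]=[CH:7]CC2)cc1.N#C[C:5]#[CH:8]>>N#C[C:5]1=[CH:8][C@@:4]2(c3ccccc3)CC[C@@H:7]1[CH:3]=[CH:9]2`. Two bonds have to be made: C7-C5 and C4-C8. Nothing in the drawing breaks outright, but other bonds change their order. In the ring that carries the phenyl group, C4-C9 and C3-C7 are drawn double, and each drops to a single bond. C3-C9 lies between them and rises to a double bond. C5-C8 is drawn triple on the left and double on the right. C5 keeps its cyano group, and C4 keeps its phenyl group. C4 and C7 become the bridgeheads of a bicycle with three bridges of two carbons each. The step drawn here, read from left to right, is a Diels-Alder reaction with an alkyne as the dienophile.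

Now I fix the structures. The saddle point and the minima on both sides were optimised at B3LYP-D3(BJ)/def2-SVP. Every other level here is a single point on those geometries. At the saddle point, the reacting atoms C4, C9, C3, C7, C5 and C8 form a ring of six atoms.

What is open? How high is the barrier on these geometries? What does M06-2X/6-31G(d) give, and what does PBE0-D3(BJ)/def2-TZVP give? How far does each of those barriers lie from the one at the geometry's own level?

I settle the convention now: the level is B3LYP-D3(BJ)/def2-SVP in the gas phase and the energies are given in electronic energy, unless something else is named; a barrier is counted from the separated molecules. For this step, the calculation gives a 14.4 kcal/mol barrier in electronic energy above the separated molecules at B3LYP-D3(BJ)/def2-SVP in the gas phase. The next single point carries a 17.3 kcal/mol barrier in electronic energy above the separated molecules at M06-2X/6-31G(d)//B3LYP-D3(BJ)/def2-SVP in the gas phase. The remaining single point comes to a 14.1 kcal/mol barrier in electronic energy above the separated molecules at PBE0-D3(BJ)/def2-TZVP//B3LYP-D3(BJ)/def2-SVP in the gas phase.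

Now I turn to the other end of the step, the bicycle set against its two separate starting molecules. The geometry's own level gives a -49.2 kcal/mol reaction energy in electronic energy between the separate, relaxed molecules of the two sides at B3LYP-D3(BJ)/def2-SVP in the gas phase. The next single point gives a -53.7 kcal/mol reaction energy in electronic energy between the separate, relaxed molecules of the two sides at M06-2X/6-31G(d)//B3LYP-D3(BJ)/def2-SVP in the gas phase. The remaining one gives a -55.5 kcal/mol reaction energy in electronic energy between the separate, relaxed molecules of the two sides at PBE0-D3(BJ)/def2-TZVP//B3LYP-D3(BJ)/def2-SVP in the gas phase.

I return to the barrier and set each single point against the geometry's own level, in the same order. In electronic energy in the gas phase, the change from B3LYP-D3(BJ)/def2-SVP to M06-2X/6-31G(d)//B3LYP-D3(BJ)/def2-SVP raises the barrier, counted from the separated molecules, by 2.9 kcal/mol. For the remaining single point, in electronic energy in the gas phase, the change from B3LYP-D3(BJ)/def2-SVP to PBE0-D3(BJ)/def2-TZVP//B3LYP-D3(BJ)/def2-SVP moves the barrier, counted from the separated molecules, by 0.3 kcal/mol, which counts as about the same.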